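`COC(=O)[C:4]1=[CH:3][C@H:1]2[C@H](C)[C@H](Cl)[C@@H:9]1[O:6][C:7]2=O`

Student's question: how high is the barrier of this step, and which of the numbers quoted for it is "the barrier"?

Let us begin with the drawing and the groups around the reacting atoms. C1 carries the carbonyl carbon C7 and stands next to the carbon with the methyl group. C9 carries the ring oxygen O6 and stands next to the carbon with the chlorine. C4 is bonded to C9, bears the ester group and is double-bonded to C3, and C3 is bonded to C1. The reaction as drawn is `COC(=O)[C:4]1=[CH:3][C@H:1]2[C@H](C)[C@H](Cl)[C@@H:9]1[O:6][C:7]2=O>>COC(=O)[C:4]1=[CH:9][C@@H](Cl)[C@@H](C)[CH:1]=[CH:3]1.O=[C:7]=[O:6]`.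

As drawn, from left to right, this step is a retro-Diels-Alder loss of carbon dioxide from the bicyclic adduct of a 2-pyrone and an alkene.

Two bonds break, C1-C7 and C9-O6. C1-C3 rises to a double bond, C4-C9 rises to a double bond, and C3-C4 drops to a single bond, so the ring ends as a diene carrying the ester group. O6-C7 gains double-bond character as carbon dioxide leaves.

The forecaster pictured one pericyclic transition state in which C1-C7 and C9-O6 would stretch. The forecaster reasoned that the ester group on C4 would ease the barrier by stabilising the conjugated diene as it formed. The forecaster argued that two single bonds would be traded for a strong carbon-oxygen pi bond in carbon dioxide and a carbon-carbon pi bond in the diene. The forecaster concluded that the step would be downhill in electronic energy.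

Now to the saddle point itself: what follows is electronic energy at ωB97M-V/def2-TZVP on geometries from B3LYP-D3(BJ)/def2-SVP in the gas phase wherever nothing else is named, with each barrier counted from the reactant at its lowest located minimum. Our starting figure from the calculation is a 40.4 kcal/mol barrier in electronic energy above the reactant at its lowest located minimum at ωB97M-V/def2-TZVP//B3LYP-D3(BJ)/def2-SVP in the gas phase. For the height of the saddle point, the blind forecast of 33.0 kcal/mol for the barrier in electronic energy above the reactant at its lowest located minimum at ωB97M-V/def2-TZVP//B3LYP-D3(BJ)/def2-SVP in the gas phase came out 7.4 kcal/mol too low.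

Now we can walk through the other kinds of energy for this same saddle point. With zero-point energy in the count, the calculation has a 37.6 kcal/mol barrier in electronic energy with zero-point energy above the reactant at its lowest located minimum at ωB97M-V/def2-TZVP//B3LYP-D3(BJ)/def2-SVP in the gas phase. Next comes a 38.0 kcal/mol barrier in enthalpy above the reactant at its lowest located minimum at ωB97M-V/def2-TZVP//B3LYP-D3(BJ)/def2-SVP in the gas phase.

What comes next is the quantity of activation that enters a rate expression, the difference between the transition state and the reactant with the thermal terms included. Its harmonic form appears as a 37.2 kcal/mol barrier in free energy (harmonic, 1 atm) above the reactant at its lowest located minimum at ωB97M-V/def2-TZVP//B3LYP-D3(BJ)/def2-SVP in the gas phase. The treatment of the low modes enters with a 37.2 kcal/mol barrier in free energy (low modes after Grimme, 1 atm) above the reactant at its lowest located minimum at ωB97M-V/def2-TZVP//B3LYP-D3(BJ)/def2-SVP in the gas phase. The standard state enters with a 37.2 kcal/mol barrier in free energy (harmonic, 1 M) above the reactant at its lowest located minimum at ωB97M-V/def2-TZVP//B3LYP-D3(BJ)/def2-SVP in the gas phase, and both choices at once give a 37.2 kcal/mol barrier in free energy (low modes after Grimme, 1 M) above the reactant at its lowest located minimum at ωB97M-V/def2-TZVP//B3LYP-D3(BJ)/def2-SVP in the gas phase.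

That leaves where the step leads. The path closes with a reaction energy of -8.7 kcal/mol in electronic energy between the minima at the two ends of the path at ωB97M-V/def2-TZVP//B3LYP-D3(BJ)/def2-SVP in the gas phase. Its ends also carry a reaction energy of -12.8 kcal/mol in electronic energy between the minima at the two ends of the path at B3LYP-D3(BJ)/def2-SVP in the gas phase. The step also has a reaction energy of -4.3 kcal/mol in electronic energy between the separate, relaxed molecules of the two sides at ωB97M-V/def2-TZVP//B3LYP-D3(BJ)/def2-SVP in the gas phase. On the energy of the whole step, the blind forecast of -15.0 kcal/mol for the reaction energy in electronic energy between the separate, relaxed molecules of the two sides at ωB97M-V/def2-TZVP//B3LYP-D3(BJ)/def2-SVP in the gas phase came out 10.7 kcal/mol too low.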